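The question: what number is "the barrier" of the step `Br/[CH:6]=[CH:3]/[CH:1]=[CH2:7].C/[CH:8]=[CH:5]/C=O>>C[C@H:8]1[CH2:7][CH:1]=[CH:3][C@H:6](Br)[C@@H:5]1C=O`?

Two bonds have to be made: C7-C8 forms and C6-C5 forms. No bond is drawn as breaking. Within the chain of the bromine-bearing partner, C7-C1 drops to a single bond, C3-C6 drops to a single bond and C1-C3 rises to a double bond. In the other partner, C8-C5 drops to a single bond. C8 carries the methyl group, C5 the formyl group and C6 the bromine, while C7 is the methylene end of the chain. C7 joins C8 and C6 joins C5, so a ring of six carbons closes.

The step drawn here, read from left to right, is a Diels-Alder reaction.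

The saddle point on this path is endo, with the formyl group as the reference group, and s-cis at the carbonyl group on C5. Three questions stay open at this point. From which starting point is the climb counted? What does the choice of level do to the number? And where does the step lead?

The answer starts from a convention: here the level is ωB97M-V/def2-TZVP//B3LYP-D3(BJ)/def2-SVP in the gas phase, energies are told in electronic energy and a barrier is measured from the separated molecules, save where something else is named. For the saddle point the calculation finds an 18.5 kcal/mol barrier in electronic energy above the separated molecules at ωB97M-V/def2-TZVP//B3LYP-D3(BJ)/def2-SVP in the gas phase.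

A second starting point gives the same saddle point an 18.6 kcal/mol barrier in electronic energy above the complex of the two partners at ωB97M-V/def2-TZVP//B3LYP-D3(BJ)/def2-SVP in the gas phase. How far apart do the two zeros lie? Counted from the complex of the two partners the barrier in electronic energy at B3LYP-D3(BJ)/def2-SVP in the gas phase is 2.0 kcal/mol higher than counted from the separated molecules. One caution: in a basis of this size each partner borrows the other's basis functions once the two are close, which lowers the complex and the transition state by a few kcal/mol against the separated molecules (basis-set superposition).

The second thing to vary is the level of theory, with the geometries held fixed. Side by side, one set of structures, the saddle point and the minima on both sides as optimised at B3LYP-D3(BJ)/def2-SVP, gives a barrier in electronic energy above the separated molecules in the gas phase of 11.5 kcal/mol at B3LYP-D3(BJ)/def2-SVP, 16.1 kcal/mol at B3LYP-D3(BJ)/def2-TZVP, 9.6 kcal/mol at PBE0-D3(BJ)/def2-SVP, 15.4 kcal/mol at ωB97X-D/def2-SVP and 18.5 kcal/mol at ωB97M-V/def2-TZVP. These values can also be read as shifts against the level of the geometries. First, in electronic energy in the gas phase, the change from B3LYP-D3(BJ)/def2-SVP to B3LYP-D3(BJ)/def2-TZVP//B3LYP-D3(BJ)/def2-SVP raises the barrier, counted from the separated molecules, by 4.6 kcal/mol. Second, in electronic energy in the gas phase, the change from B3LYP-D3(BJ)/def2-SVP to ωB97X-D/def2-SVP//B3LYP-D3(BJ)/def2-SVP raises the barrier, counted from the separated molecules, by 3.9 kcal/mol. Third, in electronic energy in the gas phase, the change from B3LYP-D3(BJ)/def2-SVP to PBE0-D3(BJ)/def2-SVP//B3LYP-D3(BJ)/def2-SVP lowers the barrier, counted from the separated molecules, by 1.9 kcal/mol.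

There remains the end of the path, the ring compound `C[C@H]1CC=C[C@H](Br)[C@@H]1C=O`. The step shows a reaction energy of -38.5 kcal/mol in electronic energy between the minima at the two ends of the path at B3LYP-D3(BJ)/def2-SVP in the gas phase. The calculation also gives a reaction energy of -41.8 kcal/mol in electronic energy between the minima at the two ends of the path at ωB97M-V/def2-TZVP//B3LYP-D3(BJ)/def2-SVP in the gas phase.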